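The bonds that have to be made and broken can be read straight off the labelled drawing: `C[C:8](=[O:7])[C:6](C1CCC1)=[C:2]=[O:1].C[CH:9]=[O:10]>>C[C:8]1=[C:6](C2CCC2)[C:2](=[O:1])[O:10][C@H:9](C)[O:7]1`. As drawn, from left to right, this step is a [4+2] cycloaddition of an alpha-oxoketene with a carbonyl compound to a 1,3-dioxin-4-one. On the left stand two molecules. One is a ketene: C2 is double-bonded to O1 and to C6, and C6 also holds the ketone carbon C8, whose oxygen is O7. The other is acetaldehyde, with its carbonyl between C9 and O10. On the right stands one molecule, built on a six-membered ring of O7, C8, C6, C2, O10 and C9. Two bonds are new: O7-C9 joins the ketone oxygen to the aldehyde carbon, and C2-O10 joins the ketene carbon to the aldehyde oxygen. No single bond has to be cut; what gives way is double bonds. O7-C8 drops to a single bond, C6-C2 drops to a single bond, and C9-O10 drops to a single bond. C8-C6, single on the left, rises to a double bond. As for what is attached at the reacting atoms, C6 carries a cyclobutyl group, C8 a methyl group, and C9 a methyl group and a hydrogen. C9 ends up with four different groups, and the product is drawn as one of its two mirror forms.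

The level is B3LYP-D3(BJ)/def2-SVP in the gas phase, for geometries and harmonic frequencies too; in this class two molecules become one; a reaction energy here is the product side's energy less the reactant side's, taken between the separate, relaxed molecules of the two sides; 298.15 K, every species an ideal gas at 1 atm. A correction of +20.1 kcal/mol leads from this step's reaction energy of -34.1 kcal/mol in electronic energy to -14.0 kcal/mol in free energy. +16.1 kcal/mol is the entropy term by itself: two freely moving molecules have become one, which trades translation and rotation for vibration; the remaining +4.0 kcal/mol of the correction comes from zero-point energy and thermal enthalpy. Class aside, over 22,021 computed steps in which two molecules become one, none larger than 28 non-hydrogen atoms, the median correction is +18.1 kcal/mol, four in five from +16.1 kcal/mol to +19.7 kcal/mol; where no class is known, add 18.1 kcal/mol to the electronic reaction energy and keep a margin of 2.0 kcal/mol. That count is mostly of cycloadditions, though, and a whole class of any kind can lie outside its margin, often at about 15 kcal/mol. In this class by itself 473 steps are counted: a median correction of +19.7 kcal/mol, with four in five from +18.8 kcal/mol to +20.5 kcal/mol; this step's own correction lies inside that range. The finer rule puts the reaction energy in free energy of a further step of the class at its electronic reaction energy plus 19.7 kcal/mol, margin 0.9 kcal/mol, as far as that range reaches from the median; the two margins come from how far the corrections scatter; the error of the level itself is in neither. On this step, by the count of molecules alone, -34.1 kcal/mol plus 18.1 kcal/mol gives -16.0 kcal/mol, 2.0 kcal/mol from the computed -14.0 kcal/mol: inside the count's margin of 2.0 kcal/mol. With the class known, -34.1 kcal/mol plus 19.7 kcal/mol comes to -14.4 kcal/mol, which leaves 0.4 kcal/mol to the computed -14.0 kcal/mol, inside the class's margin of 0.9 kcal/mol; on this step the class's rule is the closer of the two.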